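In `C[N-:8][N+:5]#[C:6]c1ccc(F)cc1.CS[C:2]#[C:4]C>>CS[c:2]1[c:6](-c2ccc(F)cc2)[n:5][n:8](C)[c:4]1C`, a fluorophenyl ring sits on C6 and a methyl group on N8, with N5 between them. In the other molecule a methylthio group sits on C2 and a methyl group on C4.

As drawn, from left to right, this step is a 1,3-dipolar cycloaddition of a nitrile imine to an alkyne.

C6-C2 and N8-C4 are the two new bonds, and the product holds a ring of five atoms. What should such a step cost? The forecaster reasoned that the frontier orbitals of the nitrile imine and the alkyne would lie close together. It expected the methylthio group to raise the occupied orbital of the alkyne and to help the approach of C6 to C2. It also expected a cost from passing the methyl and methylthio groups and from the aryl ring on C6. The forecaster judged that the barrier would come from the balance of these effects.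

And what should the step release? The forecaster reasoned that trading the pi bonds of the alkyne and the triple bond of the dipole for two sigma bonds and a new aromatic ring would release energy. It thought that this gain and the loss of the reactive dipole would outweigh the cost of packing substituents around the product ring.

How high is the barrier? For the energies that now come, here the level is ωB97M-V/def2-TZVP//B3LYP-D3(BJ)/def2-SVP in the gas phase, energies are told in electronic energy and a barrier is measured from the separated molecules, save where something else is named. The calculation places the saddle point at a 7.9 kcal/mol barrier above the separated molecules, in electronic energy at ωB97M-V/def2-TZVP//B3LYP-D3(BJ)/def2-SVP in the gas phase.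

The blind forecast of 14.0 kcal/mol for the barrier in electronic energy above the separated molecules at ωB97M-V/def2-TZVP//B3LYP-D3(BJ)/def2-SVP in the gas phase was 6.1 kcal/mol too high.

What does the kind of energy do to this number? Zero-point energy is the vibrational energy that a molecule keeps even at absolute zero. Counting this term gives an 8.7 kcal/mol barrier above the separated molecules, in electronic energy with zero-point energy at ωB97M-V/def2-TZVP//B3LYP-D3(BJ)/def2-SVP in the gas phase. Enthalpy comes next, with an 8.3 kcal/mol barrier above the separated molecules, in enthalpy at ωB97M-V/def2-TZVP//B3LYP-D3(BJ)/def2-SVP in the gas phase. Free energy brings a 22.9 kcal/mol barrier above the separated molecules, in free energy (harmonic, 1 atm) at ωB97M-V/def2-TZVP//B3LYP-D3(BJ)/def2-SVP in the gas phase. A different treatment of the low modes brings a 23.0 kcal/mol barrier above the separated molecules, in free energy (low modes after Grimme, 1 atm) at ωB97M-V/def2-TZVP//B3LYP-D3(BJ)/def2-SVP in the gas phase. A change of standard state leaves a 21.1 kcal/mol barrier above the separated molecules, in free energy (low modes after Grimme, 1 M) at ωB97M-V/def2-TZVP//B3LYP-D3(BJ)/def2-SVP in the gas phase.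

From where is the count begun? The minimum at the reactant end of the path is a starting point of its own. Beginning there, the saddle point stands at a 12.8 kcal/mol barrier above the complex of the two partners, in electronic energy at ωB97M-V/def2-TZVP//B3LYP-D3(BJ)/def2-SVP in the gas phase. Free energy on this zero comes to a 14.5 kcal/mol barrier above the complex of the two partners, in free energy (low modes after Grimme, 1 M) at ωB97M-V/def2-TZVP//B3LYP-D3(BJ)/def2-SVP in the gas phase.

Where does the step lead?

The path has a reaction energy of -108.8 kcal/mol between the minima at the two ends of the path, in electronic energy at ωB97M-V/def2-TZVP//B3LYP-D3(BJ)/def2-SVP in the gas phase.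

The step shows a reaction energy of -105.1 kcal/mol between the minima at the two ends of the path, in electronic energy at B3LYP-D3(BJ)/def2-SVP in the gas phase.

The calculation gives a reaction energy of -113.7 kcal/mol between the separate, relaxed molecules of the two sides, in electronic energy at ωB97M-V/def2-TZVP//B3LYP-D3(BJ)/def2-SVP in the gas phase.

The blind forecast of -72.0 kcal/mol for the reaction energy in electronic energy between the separate, relaxed molecules of the two sides at ωB97M-V/def2-TZVP//B3LYP-D3(BJ)/def2-SVP in the gas phase was 41.7 kcal/mol too high.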